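At the reactant end of the path, before any bond has started to change, the step stands as drawn: `[BH3-:1][NH3+:3].FC(F)[C:8](C1CC1)=[O:9]>>[BH2:1][NH2:3].FC(F)[C@H:8](C1CC1)[OH:9]`. The step drawn here, read from left to right, is a transfer of two hydrogens from an amine borane to a carbonyl group.

What are the two molecules at this end? One is the amine borane `[BH3-:1][NH3+:3]`, a boron atom joined to a nitrogen atom. B1 is drawn with a formal negative charge and carries three hydrogens, H1 among them. N3 is drawn with a formal positive charge and also carries three hydrogens, H3 among them. The other molecule is the ketone `[O:9]=[C:8](C(F)F)C1CC1`, whose carbonyl group joins carbon C8 to oxygen O9 by a double bond.

What sits on the reacting atoms? C8 carries a difluoromethyl group and a cyclopropyl group, and it has no hydrogen of its own. The carbon of the difluoromethyl group, next to C8, holds two fluorines and one hydrogen. The cyclopropyl group is a three-membered ring of carbon atoms, joined through one of them. O9 is bonded to C8 alone. B1 and N3 bear hydrogens and each other, and no other group.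

Which hydrogen goes where? H1 moves from boron to carbon: B1-H1 breaks and H1-C8 forms. H3 moves from nitrogen to oxygen: H3-N3 breaks and H3-O9 forms. Two bonds form and two break, all four in the same step.

What becomes of the carbonyl group? C8-O9 drops to a single bond. C8 then holds the former H1, O9, the difluoromethyl group and the cyclopropyl group, four different groups, and the alcohol `[OH:9][C@H:8](C(F)F)C1CC1` is drawn with a defined configuration at this carbon. O9 now carries the former H3 as the hydroxyl hydrogen.

What is left of the amine borane? The second product is `[BH2:1][NH2:3]`, with two hydrogens on B1 and two on N3, drawn without formal charges. The bond between B1 and N3 is drawn single on both sides of the reaction.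

The calculation followed the path from the saddle point down to both ends. Where on that path does the saddle point lie, and how does this step stand among its like?

A bond's progress is the share made of its change in Wiberg bond order from end to end of the path; the energies, electronic, in the gas phase, at B3LYP-D3(BJ)/def2-SVP, count from the complex of the two partners. 8.1 kcal/mol up to the saddle point, -19.0 kcal/mol from end to end of the path. At the saddle point H3-O9 measures 1.41 Å (bond order 0.26), H1-C8 measures 1.40 Å (bond order 0.40), H3-N3 measures 1.13 Å (bond order 0.63) and B1-H1 measures 1.36 Å (bond order 0.52).

There the four forming and breaking bonds have come 36% of their way on the mean; in its class, 235 steps computed alike, the median is 38% and eight of ten lie between 34% and 40%: this step lies inside that span. Of these steps the half with a reaction energy of -17.5 kcal/mol or under has its saddle points at a median of 36%, the other half at 39%: in this class the bonds have come less far at the saddle points of the more downhill steps; this step is of the more downhill half. Beside two other classes computed alike, from the most downhill on, each with its median reaction energy and the median of how far the bonds have come at its saddle points: an oxidation of a sulfide or thiophene at sulfur by a peracid, 80 steps: -41.9 kcal/mol, 26%; this step's class, 235 steps: -17.5 kcal/mol, 38%; a [2,3]-sigmatropic rearrangement of a propargylic sulfenate to an allenyl sulfoxide, 78 steps: +4.1 kcal/mol, 50%. A next step of this step's class has 4 points to allow for around the class's median: eight of ten or more of its steps keep within that; less far the more downhill that next step is. At the more reliable ωB97M-V/def2-TZVP the median reaction energy for the oxidation of a sulfide or thiophene at sulfur by a peracid would be about -52 kcal/mol in place of -41.9 kcal/mol. At ωB97M-V/def2-TZVP the median reaction energy for the [2,3]-sigmatropic rearrangement of a propargylic sulfenate to an allenyl sulfoxide would be about -4 kcal/mol in place of +4.1 kcal/mol, so over half of the steps counted for it are downhill, not uphill.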